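Trust the drawing and nothing else yet: `CO[C@@H:9]1[CH:4]=[C:5](C(F)(F)F)[O:3]1>>CO/[CH:9]=[CH:4]/[C:5](C(F)(F)F)=[O:3]`. On the left stands a ring of four atoms, one of them an oxygen, with one double bond in it. C9 carries the methoxy group and one hydrogen. C5 carries the trifluoromethyl group and no hydrogen. C4 carries one hydrogen and nothing beyond its ring neighbours. O3 carries no substituent at all; it is bonded to C5 and to C9. So the ring oxygen has one neighbour bearing the methoxy group and another bearing the trifluoromethyl group. On the right the ring is gone. O3-C9 breaks. O3-C5 rises to a double bond, C5-C4 drops to a single bond, and C4-C9 rises to a double bond. The methoxy group stays on C9 and the trifluoromethyl group stays on C5. No pair of atoms that stood apart on the left is bonded on the right.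

The step drawn here, read from left to right, is a four-electron ring opening of a 2H-oxete.

A sceptic asks for energies and distances, and those have to come from the calculation. For the energies, barriers are counted from the minimum at the reactant end of the path; unless something else is named they are given in electronic energy, in the gas phase, at B3LYP-D3(BJ)/def2-SVP. For the bonds, bond orders are Wiberg bond orders in the IAO basis and charges are IAO charges.

The bond to watch is O3-C9, the one drawn to break. How long has it grown, what is left of its bond order, and what has that cost? In the calculation, at 49% of the stretch of the path in which the bonds change the electronic energy at B3LYP-D3(BJ)/def2-SVP in the gas phase is 8.6 kcal/mol above the minimum at the reactant end of the path, with O3-C9 at 1.96 Å (bond order 0.44). Where, then, does the transition state lie? The transition state comes at 51% of the stretch of the path in which the bonds change. And by the other yardstick, how far has the change of the bonds come at that saddle point? Judged by how far the bond change has come at the transition state, 52% (under 40% early, over 60% late), the transition state is central; the per cent of the stretch says where it lies on the way, which is another measure.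

The height needs its own check. How high is the barrier, and what does a second method say? The calculation finds a barrier in electronic energy above the minimum at the reactant end of the path at B3LYP-D3(BJ)/def2-SVP in the gas phase that comes to 8.6 kcal/mol. Beside it stands a barrier in electronic energy above the minimum at the reactant end of the path at ωB97M-V/def2-TZVP//B3LYP-D3(BJ)/def2-SVP in the gas phase that comes to 11.3 kcal/mol. The path has a single stage.

Back to O3 and C9. What still holds these two atoms to each other further along the path? On the computed path, at 96% of the stretch of the path in which the bonds change the electronic energy at B3LYP-D3(BJ)/def2-SVP in the gas phase is 0.1 kcal/mol above the minimum at the reactant end of the path, with O3-C9 at 2.33 Å (bond order 0.12). Even so, at 96% of that stretch the path is not yet at its end: the energy there lies 32.5 kcal/mol above the minimum at the product end of the path. For the step as drawn the calculation gives a reaction energy of -32.4 kcal/mol in electronic energy between the minima at the two ends of the path at B3LYP-D3(BJ)/def2-SVP in the gas phase.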